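The azide `CS(=O)(=O)[N:6]=[N+:1]=[N-:4]` carries a methylsulfonyl group on N6, and N4 is its bare terminal nitrogen. The alkene `CC(=O)N[CH:2]=[CH2:9]` carries an acetamido nitrogen on C2, and C9 is a plain methylene end. As drawn: `CS(=O)(=O)[N:6]=[N+:1]=[N-:4].CC(=O)N[CH:2]=[CH2:9]>>CC(=O)N[C@@H:2]1[N:6](S(C)(=O)=O)[N:1]=[N:4][CH2:9]1`. As drawn, from left to right, this step is a 1,3-dipolar cycloaddition of an azide to an alkene. N6-C2 forms and N4-C9 forms, which closes a five-membered ring in `CC(=O)N[C@H:2]1[CH2:9][N:4]=[N:1][N:6]1S(C)(=O)=O`. C2-C9 drops to a single bond, and N6-N1 drops to a single bond.

How high should the barrier be? The forecaster reasoned that the sulfonyl group would pull electron density out of the azide and leave N4 a good electrophilic site. The acetamido nitrogen should donate its lone pair into the alkene and concentrate that density on C9. That pairing should bring the barrier below that of an azide adding to a plain alkene. The forecaster argued that the absence of solvent would leave charge separation unshielded, and that this would keep the barrier from sinking further. For the reaction energy, the forecaster reasoned that the new sigma bonds would outweigh the pi bonds lost. The sulfonyl group on the ring nitrogen should change that very little. The forecaster expected a clearly exothermic step.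

Now the energies. Unless something else is named, barriers are counted from the separated molecules and given in electronic energy, in the gas phase, at ωB97M-V/def2-TZVP//B3LYP-D3(BJ)/def2-SVP. The saddle point sits at a barrier of 17.1 kcal/mol above the separated molecules, in electronic energy at ωB97M-V/def2-TZVP//B3LYP-D3(BJ)/def2-SVP in the gas phase. The blind forecast of 14.0 kcal/mol for the barrier in electronic energy above the separated molecules at ωB97M-V/def2-TZVP//B3LYP-D3(BJ)/def2-SVP in the gas phase turned out 3.1 kcal/mol too low.

Turn to the other starting point: the same saddle point shows a barrier of 24.0 kcal/mol above the complex of the two partners, in electronic energy at ωB97M-V/def2-TZVP//B3LYP-D3(BJ)/def2-SVP in the gas phase.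

Now the level of theory: the barrier in electronic energy above the separated molecules in the gas phase, always with the saddle point and the minima on both sides as optimised at B3LYP-D3(BJ)/def2-SVP, comes to 8.5 kcal/mol at B3LYP-D3(BJ)/def2-SVP, 17.9 kcal/mol at B3LYP/6-31G(d), 7.1 kcal/mol at B3LYP-D3(BJ)/6-31G(d), 14.1 kcal/mol at ωB97X-D/def2-SVP and 17.1 kcal/mol at ωB97M-V/def2-TZVP. Read as shifts, going from B3LYP-D3(BJ)/def2-SVP to B3LYP/6-31G(d)//B3LYP-D3(BJ)/def2-SVP, in electronic energy in the gas phase, raises the barrier, counted from the separated molecules, by 9.4 kcal/mol. Next, going from B3LYP-D3(BJ)/def2-SVP to B3LYP-D3(BJ)/6-31G(d)//B3LYP-D3(BJ)/def2-SVP, in electronic energy in the gas phase, lowers the barrier, counted from the separated molecules, by 1.4 kcal/mol. And going from B3LYP-D3(BJ)/def2-SVP to ωB97X-D/def2-SVP//B3LYP-D3(BJ)/def2-SVP, in electronic energy in the gas phase, raises the barrier, counted from the separated molecules, by 5.6 kcal/mol.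

Continuum media come last. The barrier, counted from the separated molecules, rises by 4.2 kcal/mol on the way from the gas phase into a conductor-like polarizable continuum model of acetonitrile, at B3LYP-D3(BJ)/def2-SVP, in electronic energy. Beside that, the barrier, counted from the separated molecules, rises by 2.4 kcal/mol on the way from the gas phase into the SMD (solvation model based on density) continuum model of acetonitrile, at B3LYP-D3(BJ)/def2-SVP, in electronic energy. Then, the barrier, counted from the separated molecules, rises by 2.3 kcal/mol on the way from the gas phase into a conductor-like polarizable continuum model of toluene, at B3LYP-D3(BJ)/def2-SVP, in electronic energy. At this level, and counted from the separated molecules, the forecaster's guess that the absence of solvent would keep the barrier from sinking further did not hold.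

Where does the step lead? The step delivers a -22.3 kcal/mol reaction energy between the minima at the two ends of the path, in electronic energy at ωB97M-V/def2-TZVP//B3LYP-D3(BJ)/def2-SVP in the gas phase. It also shows a -16.9 kcal/mol reaction energy between the minima at the two ends of the path, in electronic energy at B3LYP-D3(BJ)/def2-SVP in the gas phase. The step closes on a -29.3 kcal/mol reaction energy between the separate, relaxed molecules of the two sides, in electronic energy at ωB97M-V/def2-TZVP//B3LYP-D3(BJ)/def2-SVP in the gas phase. The blind forecast of -29.0 kcal/mol for the reaction energy in electronic energy between the separate, relaxed molecules of the two sides at ωB97M-V/def2-TZVP//B3LYP-D3(BJ)/def2-SVP in the gas phase turned out 0.3 kcal/mol too high, which counts as a hit.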